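What is the barrier of this step, when several numbers can be quoted for it?

Start with the groups on the reacting atoms in `FC(F)[CH2:3][OH:7].CC(C)[CH:6]=[O:1]>>FC(F)[CH:3]=[O:7].CC(C)[CH2:6][OH:1]`. On the left, C3 carries the difluoromethyl group, the hydroxyl oxygen O7 and the hydrogen H3, and O7 carries H7. Also on the left, C6 carries the isopropyl group and is double-bonded to O1. The drawing also tells us what must change: H3-C6 and H7-O1 form, while H3-C3 and O7-H7 break. C3-O7 rises to a double bond, and C6-O1 drops to a single bond.

The step drawn here, read from left to right, is an uncatalysed transfer of two hydrogens from an alcohol to a carbonyl group.

What would this cost, seen from the structures alone? The forecaster reasoned that two hydrogens would have to move at once. It reasoned that H3 would have to leave C3 with no metal or acid to polarize the carbonyl at C6. It thought the pair would also give up entropy on reaching a cyclic geometry. The forecaster expected the difluoromethyl group to make C3 a worse hydride donor. The isopropyl group on C6 should make that carbonyl a little less electrophilic. For the overall exchange, the forecaster reasoned that a carbonyl next to the difluoromethyl group would be destabilized relative to its alcohol. It also expected the isopropyl group to stabilize the starting aldehyde slightly more than the product alcohol. It concluded that both effects would point uphill.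

Now to the calculation: unless the sentence names something else, read every energy as electronic energy at ωB97M-V/def2-TZVP on geometries from B3LYP-D3(BJ)/def2-SVP in the gas phase and every barrier as measured from the separated molecules. The step has a barrier of 31.9 kcal/mol at ωB97M-V/def2-TZVP//B3LYP-D3(BJ)/def2-SVP in the gas phase, in electronic energy, above the separated molecules. The blind forecast of 38.0 kcal/mol for the barrier in electronic energy above the separated molecules at ωB97M-V/def2-TZVP//B3LYP-D3(BJ)/def2-SVP in the gas phase was 6.1 kcal/mol too high.

Every number below belongs to that one saddle point; what changes is the kind of energy and the zero. So let us climb the ladder of energy kinds. One rung up comes a barrier of 29.0 kcal/mol at ωB97M-V/def2-TZVP//B3LYP-D3(BJ)/def2-SVP in the gas phase, in electronic energy with zero-point energy, above the separated molecules. The next rung is a barrier of 28.4 kcal/mol at ωB97M-V/def2-TZVP//B3LYP-D3(BJ)/def2-SVP in the gas phase, in enthalpy, above the separated molecules. Then comes a barrier of 41.1 kcal/mol at ωB97M-V/def2-TZVP//B3LYP-D3(BJ)/def2-SVP in the gas phase, in free energy (harmonic, 1 atm), above the separated molecules. The rung after that is a barrier of 42.2 kcal/mol at ωB97M-V/def2-TZVP//B3LYP-D3(BJ)/def2-SVP in the gas phase, in free energy (low modes after Grimme, 1 atm), above the separated molecules.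

The standard state of a free energy for dissolved molecules is the fixed concentration at which each species is counted, in place of the fixed pressure used for a gas. On that footing the harmonic rung comes to a barrier of 39.2 kcal/mol at ωB97M-V/def2-TZVP//B3LYP-D3(BJ)/def2-SVP in the gas phase, in free energy (harmonic, 1 M), above the separated molecules. The low-mode rung comes to a barrier of 40.3 kcal/mol at ωB97M-V/def2-TZVP//B3LYP-D3(BJ)/def2-SVP in the gas phase, in free energy (low modes after Grimme, 1 M), above the separated molecules.

So far every barrier has stood on the separated molecules. The other starting point is the complex, and there the calculation finds a barrier of 37.7 kcal/mol at ωB97M-V/def2-TZVP//B3LYP-D3(BJ)/def2-SVP in the gas phase, in electronic energy, above the complex of the two partners. Counted from the complex of the two partners the barrier in electronic energy at B3LYP-D3(BJ)/def2-SVP in the gas phase is 9.6 kcal/mol higher than counted from the separated molecules. The depth of the complex is no sharp number here: in a double-zeta basis close partners borrow each other's basis functions, and that lowers both the complex and the transition state by a few kcal/mol against the separated molecules.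

Where does the step lead? The path closes on an 8.4 kcal/mol reaction energy at ωB97M-V/def2-TZVP//B3LYP-D3(BJ)/def2-SVP in the gas phase, in electronic energy, between the minima at the two ends of the path. The step also shows an 8.1 kcal/mol reaction energy at B3LYP-D3(BJ)/def2-SVP in the gas phase, in electronic energy, between the minima at the two ends of the path. The molecules show an 8.9 kcal/mol reaction energy at ωB97M-V/def2-TZVP//B3LYP-D3(BJ)/def2-SVP in the gas phase, in electronic energy, between the separate, relaxed molecules of the two sides. The blind forecast of 7.0 kcal/mol for the reaction energy in electronic energy between the separate, relaxed molecules of the two sides at ωB97M-V/def2-TZVP//B3LYP-D3(BJ)/def2-SVP in the gas phase was 1.9 kcal/mol too low, which counts as a hit.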